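Question: for the step `c1ccc([C:7]#[N+:1][N-:8][CH:3]=[CH2:2])nc1>>c1ccc([C:7]2=[N:1][N:8]=[CH:3][CH2:2]2)nc1`, how far along its path does the saddle point lie, and where does that place it among the steps of its class?

The bond that has to be made is C7-C2, between the nitrile carbon and the terminal carbon of the vinyl group. No bond has to be broken outright. Three bonds change their order as drawn: N8-C3 rises to a double bond, C3-C2 drops to a single bond, and C7-N1 drops from a triple bond to a double bond. N8-N1 is drawn as a single bond on both sides of the arrow.

The step drawn here, read from left to right, is a 1,5-electrocyclisation of an N-vinyl nitrile imine.

The reactant `[CH2:2]=[CH:3][N-:8][N+:1]#[C:7]c1ccccn1` is an open chain joined to a pyridine ring. Read along the chain, its atoms run C7, N1, N8, C3, C2. N1 carries a formal positive charge and N8 a formal negative charge, and the reactant has no ring apart from the pyridine. C7 bears the pyridine ring, attached through the ring carbon next to the ring nitrogen. N1 and N8 bear neither hydrogen nor any other group. C3 bears one hydrogen and C2 bears two, so C2 is a methylene end, and the vinyl group has no substituent on it.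

The product `[CH:3]1=[N:8][N:1]=[C:7](c2ccccn2)[CH2:2]1` has no formal charges. It holds a five-membered ring made of C7, N1, N8, C3 and C2, with the two nitrogens adjacent. Going round this ring, C7 is double-bonded to N1, N1 is single-bonded to N8, N8 is double-bonded to C3, C3 is single-bonded to C2, and C2 is single-bonded to C7, which closes the ring. The two ends of the chain have thus become neighbours. C2 is now a ring methylene standing between C7 and C3, with both of its hydrogens in place. C3 keeps its one hydrogen, and no hydrogen moves anywhere in the step. The pyridine ring stays on C7 as a substituent of the new ring, so the ring carbon that carries it and the ring nitrogen beside it now stand next to the new C7-C2 bond. None of the bonds of the pyridine ring changes.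

Energies are electronic, at B3LYP-D3(BJ)/def2-SVP in the gas phase, counted from the minimum at the reactant end of the path; how far a bond has come means the share made of its change in Wiberg bond order between the path's two ends. The step has a barrier of 18.1 kcal/mol and a reaction energy of -40.9 kcal/mol. At the saddle point C7-C2 measures 2.37 Å (bond order 0.31). There the forming bond has come 26% of its way; in its class, 104 steps computed alike, the median is 26% and eight of ten lie between 25% and 28%: this step lies at that median. These steps split at their median reaction energy, -39.9 kcal/mol: the more downhill half has its saddle points at a median of 26%, the other half at 27%: within a point of each other: in this class the two halves do not part; this step is of the more downhill half. Its class beside two others computed alike, in the order of their median reaction energies; each gives that median and the median of how far the bonds have come at the saddle points: this step's class, 104 steps: -39.9 kcal/mol, 26%; a [2,3]-sigmatropic rearrangement of an allylic sulfoxide or selenoxide (the Mislow-Evans type), 96 steps: -10.2 kcal/mol, 45%; a 1,3-silyl shift of an allylsilane, 146 steps: +4.1 kcal/mol, 51%. On a next step of this step's class allow for 2 points to either side of the class's median: eight of ten or more of its steps lie within that. On the same geometries the more reliable ωB97M-V/def2-TZVP gives this step a reaction energy of -53.0 kcal/mol. At ωB97M-V/def2-TZVP the median reaction energy for this step's class would be about -51 kcal/mol in place of -39.9 kcal/mol. At ωB97M-V/def2-TZVP the median reaction energy for the [2,3]-sigmatropic rearrangement of an allylic sulfoxide or selenoxide would be about -1 kcal/mol in place of -10.2 kcal/mol. By experiment, the equilibrium between an allylic sulfoxide and its sulfenate usually lies on the side of the sulfoxide.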